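In `C[C:5](C)=[S+:6][O-:2].O=C/[CH:1]=[CH:4]/C(F)(F)F>>C[C:5]1(C)[S:6][O:2][C@H:1](C=O)[C@H:4]1C(F)(F)F`, two methyl groups sit on C5, a formyl group sits on C1 and a trifluoromethyl group sits on C4, while C1 and C4 each carry one hydrogen atom. As drawn, from left to right, this step is a 1,3-dipolar cycloaddition of a sulfine (a thiocarbonyl oxide) to an alkene. The sulfine `C[C:5](C)=[S+:6][O-:2]` is the three-atom partner: C5 is doubly bonded to S6, and S6 is singly bonded to the terminal O2. As drawn, S6 bears a formal positive charge and O2 a formal negative charge. S6 has C5 and O2 as its only bonded neighbours, and O2 is bonded to S6 alone. The alkene `O=C/[CH:1]=[CH:4]/C(F)(F)F` is the two-atom partner: C1 and C4 are joined by a double bond, and the formyl and trifluoromethyl groups stand trans across it. The formyl carbon is bonded directly to C1, so its carbon-oxygen double bond stands one single bond away from the C4-C1 double bond. The carbon of the trifluoromethyl group is bonded directly to C4 and carries three fluorine atoms.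

Which atoms meet? The structures pair the ends of the two partners: the C5-C4 bond forms and the O2-C1 bond forms. Each new bond joins one end of the three-atom unit to one carbon of the alkene. The carbon bearing the two methyl groups thus meets the carbon bearing the trifluoromethyl group, and the oxygen meets the carbon bearing the formyl group. C5-S6 drops to a single bond, and C4-C1 drops to a single bond. The S6-O2 link is drawn as a single bond on both sides. The product `C[C:5]1(C)[S:6][O:2][C@H:1](C=O)[C@H:4]1C(F)(F)F` is drawn without formal charges. In it a five-membered ring runs from S6 through O2, C1, C4 and C5 back to S6, with sulfur and oxygen as ring neighbours. C1 and C4 are stereocentres as drawn, and each keeps its hydrogen atom. The formyl and trifluoromethyl groups now stand on the neighbouring ring atoms C1 and C4, and the two methyl groups stay on C5, next to C4. The transition state is endo, with the formyl group s-trans to the C4-C1 double bond, and at the saddle point the reacting atoms form a ring of five atoms: C5, C4, C1, O2 and S6.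

A bond's progress is the share made of its change in Wiberg bond order from end to end of the path; the energies, electronic, in the gas phase, at B3LYP-D3(BJ)/def2-SVP, count from the complex of the two partners. This step's barrier is 20.6 kcal/mol and its reaction energy -25.8 kcal/mol. The saddle point has C5-C4 at 2.28 Å (bond order 0.37) and O2-C1 at 2.06 Å (bond order 0.35). On the mean the two forming bonds have come 37% of their way at the saddle point; the 299 steps of its class computed alike show a median of 37%, eight of ten between 33% and 39%: this step lies inside that span. These steps split at their median reaction energy, -30.6 kcal/mol: the more downhill half has its saddle points at a median of 36%, the other half at 38%: in this class the bonds have come less far at the saddle points of the more downhill steps; this step is of the less downhill half. Its class beside two others computed alike, in the order of their median reaction energies; each gives that median and the median of how far the bonds have come at the saddle points: a 1,3-dipolar cycloaddition of an azomethine ylide to an alkene, 258 steps: -43.0 kcal/mol, 27%; this step's class, 299 steps: -30.6 kcal/mol, 37%; an ester pyrolysis (syn elimination of an acid from a carboxylic or carbonic ester), 54 steps: +9.6 kcal/mol, 53%. A next step of this step's class has 4 points to allow for around the class's median: eight of ten or more of its steps keep within that; less far the more downhill that next step is. A basis as small as def2-SVP describes oxidised sulfur poorly. On the same geometries the more reliable ωB97M-V/def2-TZVP gives this step a barrier of 29.1 kcal/mol and a reaction energy of -22.5 kcal/mol. At ωB97M-V/def2-TZVP the median reaction energy for this step's class would be about -27 kcal/mol in place of -30.6 kcal/mol. At ωB97M-V/def2-TZVP the median reaction energy for the 1,3-dipolar cycloaddition of an azomethine ylide to an alkene would be about -52 kcal/mol in place of -43.0 kcal/mol.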